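`CC(=O)N[c:3]1o[cH:5][cH:2][cH:4]1.C[N:6]=[O:1]`

An acetamido group sits on C3 of the furan, attached through the amide nitrogen, and a methyl group sits on N6 of nitrosomethane: `CC(=O)N[c:3]1o[cH:5][cH:2][cH:4]1.C[N:6]=[O:1]>>CC(=O)N[C@@:3]12O[C@@H:5]([CH:2]=[CH:4]1)[O:1][N:6]2C`. As drawn, from left to right, this step is a hetero-Diels-Alder reaction of a diene with a heterodienophile.

What are the two molecules? The first is a furan, a ring of five atoms in which an unlabelled oxygen is joined to C3 and C5. From that oxygen the ring runs through C3, C4, C2 and C5. C3 carries the acetamido group and no hydrogen, while C4, C2 and C5 each carry one hydrogen. The second molecule is nitrosomethane, with O1 doubly bonded to N6.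

Which atoms make up the two reacting units? Drawn with alternating bonds, the furan has double bonds at C3-C4 and C2-C5, with C4-C2 single between them. The ends of this diene are C3 and C5, the two carbons joined to the ring oxygen. The heterodienophile brings the N6-O1 double bond.

Which bonds form? There are two. C3-N6 forms, joining the carbon with the acetamido group to the nitrogen with the methyl group. C5-O1 forms, joining the carbon with one hydrogen to the oxygen of the nitroso group.

Which bonds change their order? C3-C4 drops to a single bond, and C2-C5 drops to a single bond. C4-C2 rises to a double bond. N6-O1 drops to a single bond.

What is new in the product? A ring runs through C3, N6, O1, C5, C2 and C4, and the furan oxygen now bridges C3 and C5. C3 bears two nitrogens, the amide one and N6, and C5 bears its hydrogen and O1.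

Counted from the separated molecules: electronic energies, gas phase, geometries from B3LYP-D3(BJ)/def2-SVP throughout. The path computed for this step runs through the exo saddle point, though the endo one is lower in energy. From B3LYP-D3(BJ)/def2-SVP to B3LYP-D3(BJ)/def2-TZVP this step's barrier goes from 17.8 kcal/mol to 22.2 kcal/mol: by +4.4 kcal/mol. In its class, 638 steps computed alike, the same change comes to +3.9 kcal/mol in the median and to between +3.0 kcal/mol and +4.9 kcal/mol in eight of ten: this step lies inside that span. What to allow for on a next step of this class computed alike: 1.0 kcal/mol around the barrier at B3LYP-D3(BJ)/def2-SVP with the class's median added, as in eight of ten or more of these steps. For this step the sum is 21.7 kcal/mol and the barrier at B3LYP-D3(BJ)/def2-TZVP 22.2 kcal/mol: 0.5 kcal/mol apart, within the allowance.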